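The bonds to be made and broken carry their atom labels in the reaction as drawn: `Fc1ccccc1-c1cccc[n:7]1.C[C:6](=[O:5])[O:2][OH:4]>>Fc1ccccc1-c1cccc[n+:7]1[O-:4].C[C:6]([OH:5])=[O:2]`. The step drawn here, read from left to right, is an oxidation of a pyridine at nitrogen to its N-oxide by a peracid. Two bonds form, N7-O4 and H4-O5, and two break, O4-H4 and O4-O2. The pyridine, `Fc1ccccc1-c1cccc[n:7]1`, has a ring of six atoms, joined by a single carbon-carbon bond to a fluorophenyl group, with the fluorine on the carbon next to that junction. Its nitrogen, N7, has two ring carbons as neighbours and carries no hydrogen; one of these carbons bears the fluorophenyl group, the other a hydrogen. The oxidant, `C[C:6](=[O:5])[O:2][OH:4]`, is peracetic acid: C6 bears a methyl group, a double bond to O5 and a single bond to O2, and the chain runs on from O2 through O4 to H4. O4 passes from O2 to N7. H4 passes from O4 to O5, the carbonyl oxygen of the peracid. O2-C6 rises to a double bond, and C6-O5 drops to a single bond. The products are `[O-:4][n+:7]1ccccc1-c1ccccc1F`, in which N7 bears a formal positive charge and O4 a formal negative charge, and acetic acid, `C[C:6](=[O:2])[OH:5]`, in which O5 carries the former H4 and O2 is the carbonyl oxygen on C6. A solvent model enters by single points alone, on the geometries optimised in the gas phase; every barrier is taken from the separated molecules; all barriers rest on electronic energies from B3LYP-D3(BJ)/def2-SVP. From the gas phase to a conductor-like polarizable continuum model of toluene this step's barrier goes from 11.6 kcal/mol to 9.4 kcal/mol, a shift of -2.2 kcal/mol with the change of medium. In the class as counted, 57 steps, the same change of medium shifts the barrier by -2.4 kcal/mol in the median, and by -2.8 kcal/mol to -1.7 kcal/mol in eight of ten; this step is one of the counted; it lies within that span. When a further step of the class is taken up, its barrier in the gas phase less 2.4 kcal/mol stands for the one in the conductor-like model of toluene, the margin being 0.7 kcal/mol, the farthest that the span runs from its median; the margin is on the shift alone, not on how true the continuum model is. For the step at hand, 11.6 kcal/mol less 2.4 kcal/mol gives 9.2 kcal/mol; computed in the conductor-like model of toluene, the barrier is 9.4 kcal/mol, a distance of 0.2 kcal/mol, inside the margin; had nothing been taken off, 2.2 kcal/mol would lie between the two. With the geometries unchanged, a better level, ωB97M-V/def2-TZVP, gives this step a gas-phase barrier of 22.5 kcal/mol.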